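Faced with `C/C(c1onc(C)c1)=C1\C2CC[N:3](C1)CC2.[CH2:1]([Br:2])C=C>>C=C[CH2:1][N@+:3]12CC[C@H](CC1)/C(=C(\C)c1cc(C)no1)C2.[Br-:2]`, the forecaster thought of two neutral molecules going to an ion pair. The drawing shows a halide displacement at carbon by a tertiary amine. In the substrate N3 is bonded to three ring carbons, and outside the cage a carbon-carbon double bond carries a methyl group and a methyl-bearing isoxazole ring. In the allyl bromide C1 bears Br2 and a vinyl group. In the products N3-C1 is a new bond, N3 has a formal positive charge and Br2 is a bromide anion.

The forecaster reasoned that the transition state would carry strong charge separation. It reasoned that only the growing attraction between the ammonium centre and the departing bromide would stabilise that charge. The forecaster argued that the cage would tie back the substituents on nitrogen and leave its lone pair exposed. It expected the primary allylic carbon to be open to attack, with the vinyl group stabilising a partly cationic carbon. Bromide should also be a good leaving group. The alkene bearing the isoxazole ring was thought to lower the basicity of the nitrogen slightly. The forecaster reasoned that joining two molecules into one at standard pressure would add a further free-energy cost to the electronic barrier. The forecaster argued that the bromide would have to be pulled well away for the charge separation to pay off, so C1-Br2 should be clearly stretched. The forming N3-C1 bond should be fairly advanced and should stay clearly longer than its final value.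

A neural network potential named OrbMol v2 provided coordinates and energies. Gas-phase free energy (298 K and 1 atm, low modes treated after Grimme) is meant, measured from the separated molecules, except where stated. The computation gives a 33.3 kcal/mol barrier. The blind guess of 21.0 kcal/mol for the barrier proved 12.3 kcal/mol too low. The path was followed from a single initial conformer.

GFN2-xTB provided the Wiberg bond orders and the charges. The saddle point carries an N3-C1 bond order of 0.35 in the transition state and a C1-Br2 bond order of 0.45. On the nitrogen side, the optimised structures have an N3-C1 length of 1.51 Å in the path's last minimum and N3-C1 measuring 1.97 Å at the transition state. The forecast of 2.10 Å for N3-C1 was 0.13 Å too long. For the leaving bromide, the geometries give C1-Br2 of length 1.96 Å at the start of the path and C1-Br2 measuring 2.56 Å in the transition state. The guess of 2.42 Å for C1-Br2 was 0.14 Å too short. The potential imitates ωB97M-V/def2-TZVPD.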